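`C/[N+:3]([CH2-:7])=[CH:4]\C#N.CC(=O)N[CH:8]=[CH2:1]`

Two carbon-carbon bonds have to be made: C4-C1 forms and C7-C8 forms. Nothing in the drawn structures has to break. The labelled reaction is `C/[N+:3]([CH2-:7])=[CH:4]\C#N.CC(=O)N[CH:8]=[CH2:1]>>CC(=O)N[C@H:8]1[CH2:7][N:3](C)[C@@H:4](C#N)[CH2:1]1`. The partner `C/[N+:3]([CH2-:7])=[CH:4]\C#N` carries three reacting atoms in a row. C7 is a methylene carbon drawn with a negative formal charge, N3 is a nitrogen drawn with a positive formal charge and bears a methyl group, and C4 is a carbon that bears one hydrogen and the cyano group. The other partner, `CC(=O)N[CH:8]=[CH2:1]`, offers a carbon-carbon double bond. C1 is its unsubstituted methylene end, and C8 is the carbon that holds the nitrogen of the acetamide group. In the product `CC(=O)N[C@H:8]1[CH2:7][N:3](C)[C@@H:4](C#N)[CH2:1]1` the atoms C8, C7, N3, C4 and C1 are joined in a closed chain, so the product contains a five-membered ring with one nitrogen in it. C1-C8 and N3-C4 each drop to a single bond, as the drawing of the product shows. The cyano group and the acetamide group end up on ring carbons that are separated by C1. The transition state has the endo shape.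

The structures leave several questions open. How long are the two new bonds at the top of the energy profile? Where on the path does the transition state lie? Does one of the two new bonds run in front of the other there? How high is the barrier, and does the path contain a resting place between the two ends?

Two conventions are needed for what comes next. On bonding, by bond order is meant the Wiberg bond order in the IAO basis, by charge the IAO charge. On energy, energies are given in electronic energy at B3LYP-D3(BJ)/def2-SVP in the gas phase, unless something else is named, and a barrier is counted from the complex of the two partners.

The path is followed from the reactant end, with attention on the two gaps between the partners, one from C4 to C1 and one from C7 to C8. The point to look at is the top of the profile, and the things to read there are the two distances and their bond orders. In the calculation, 46% into the stretch of the path in which the bonds change, the electronic energy at B3LYP-D3(BJ)/def2-SVP in the gas phase stands at 12.8 kcal/mol above the complex of the two partners; C4-C1 is 2.42 Å long (bond order 0.28), C7-C8 is 2.26 Å long (0.33). This point is the saddle point itself, for which the transition state lies at 46% of the stretch of the path in which the bonds change. As to its character, judged by how far the bond changes have come, the transition state is early. On the question of the two bonds, C7-C8 and C4-C1 are about equally far along at the transition state.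

The height of this point is the quantity that governs the step. The optimised structures yield a barrier in electronic energy above the complex of the two partners at B3LYP-D3(BJ)/def2-SVP in the gas phase that comes to 12.8 kcal/mol. A single-point energy on the same geometries leads to a barrier in electronic energy above the complex of the two partners at ωB97M-V/def2-TZVP//B3LYP-D3(BJ)/def2-SVP in the gas phase that comes to 12.6 kcal/mol.

Beyond the saddle point the thing to watch is the place at which each contact passes its midpoint between open and closed. For one bond, C7-C8 is half changed at 56% of the stretch of the path in which the bonds change. For the other, C4-C1 is half changed at 60% of that stretch. Regarding a resting place along the way, the path has a single stage.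

What remains is the product end of the path, where the ring atoms stand close to their final places and the energy is read against the same zero. There, 96% into the stretch of the path in which the bonds change, the electronic energy at B3LYP-D3(BJ)/def2-SVP in the gas phase stands at 23.3 kcal/mol below the complex of the two partners; C4-C1 is 1.82 Å long (bond order 0.85), C7-C8 is 1.62 Å long (0.93).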